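`O=[C:9]=[CH:4]F.FC(F)(F)c1cccc([CH:1]=[O:8])c1>>O=[C:9]1[C@@H:4](F)[C@H:1](c2cccc(C(F)(F)F)c2)[O:8]1`

`CC[CH:4]=[C:9]=O.FC(F)(F)c1cccc([CH:1]=[O:8])c1>>CC[C@H:4]1[C:9](=O)[O:8][C@@H:1]1c1cccc(C(F)(F)F)c1`

The pair shown is made of two reactions of a single class: from left to right as drawn, a [2+2] cycloaddition of a ketene with a carbonyl compound to a beta-lactone each time.

Both reactions have the same aldehyde on the left-hand side: a benzene ring that carries the carbonyl carbon C1, double-bonded to O8, and a trifluoromethyl group in the meta position to C1. Beside the aldehyde stands a ketene, in which C9 is double-bonded to C4 and to an oxygen atom of its own. The one group that is changed sits on C4 of the ketene, where a hydrogen atom is its neighbour: a fluorine atom in the fluoro member, an ethyl group in the ethyl member. The right-hand side of each reaction is a single molecule, built around a four-membered ring of C1, C4, C9 and O8. This ring has two bonds that the left-hand side lacks: C4-C1 and C9-O8. The double bond C4-C9 drops to a single bond, and the double bond C1-O8 drops to a single bond. In the ring, C4 is bonded to both C1 and C9, and O8 is bonded to both C1 and C9. On each side of both reactions, the changed group is attached directly to C4, an atom whose bonds change, and is thus next to C9; on the right-hand side it is also next to C1.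

One definition serves both members: right-hand side less left-hand side, taken between the separate, relaxed molecules of the two sides; two reaction energies within 1.0 kcal/mol of each other are too close to call; otherwise the more negative one is named as the lower; the four reaction energies are computed at B3LYP-D3(BJ)/def2-SVP for the gas phase; the four numbers rest on the structures optimised at B3LYP-D3(BJ)/def2-SVP, on which the harmonic frequencies are computed at the same level; each free energy is that of ideal gases at 1 atm and 298.15 K; two molecules end as one in both reactions: translation and rotation are given up for vibration, a loss of entropy that the free energy counts and the electronic energy does not.

In electronic energy the fluoro member shows a reaction energy of -39.7 kcal/mol, the ethyl member one of -30.6 kcal/mol: a difference of 9.1 kcal/mol, and the fluoro member lies lower.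

The fluoro member has a reaction energy of -22.8 kcal/mol in free energy, the ethyl member one of -13.2 kcal/mol: a difference of 9.6 kcal/mol, and the fluoro member lies lower.

The difference, the ethyl member's reaction energy less the fluoro member's, is what a formal exchange would cost or give: the ethyl member's reaction forwards together with the fluoro member's backwards.

As the kind of energy changes, the fluoro member's reaction energy shifts by +16.9 kcal/mol, the ethyl member's by +17.4 kcal/mol; the difference between the two changes by 0.5 kcal/mol, from +9.1 kcal/mol to +9.6 kcal/mol.

For this class the count runs over 461 pairs, which draw on 357 reactions: one reaction energy shifts by 18.1 kcal/mol and a pair's difference by 0.3 kcal/mol (median sizes); in eight pairs out of ten the difference changes by 0.7 kcal/mol at most; of 393 pairs with a lower member in electronic energy, that member is still the lower in free energy in 378, the other one in none, and the call is too close in 15; this pair was itself counted.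

If a further pair from the class is to be judged, the difference in electronic energy serves as the estimate in free energy, to within 0.7 kcal/mol eight times out of ten; in 378 of the 393 ranked pairs the lower member stays the same; for a single reaction energy the median shift is 18.1 kcal/mol, two times the difference's 0.3 kcal/mol or more; the counts compare one setting with the other and give no verdict on the harmonic treatment.

This pair's own difference changes by 0.5 kcal/mol between the two settings, within the rule's 0.7 kcal/mol; the fluoro member stays the lower member, in electronic energy and in free energy.

How often such an estimate holds was counted on some computed cases of the class; for further cases it may hold less often.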